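A: The forecaster thought first of an alkyl shift on seeing `N[C:5]1=[CH:7]O[CH2:4][CH2:1][NH:6]1` go to `N/[C:5]([C@@H:7]1O[CH2:4]1)=[NH+:6]/[CH2-:1]`. It reasoned that the methylene carbon would have to move across the edge of the ring with nothing in the molecule to help it along.

B: Let me read the drawing before we go on. The reactant is a six-membered ring. C4 is bonded to the ring oxygen and to C1, and C1 is bonded to N6. C7 sits on the other side of that oxygen and is double-bonded to C5, which carries the amino group.

A: Yes. C4-C1 breaks and C4-C7 forms. C4, C7 and the oxygen then make a three-membered ring, and C1 is left as a methylene end on N6, drawn with a negative formal charge next to a positive one on N6.

B: What did the forecaster make of that product?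

A: The forecaster judged that everything in it would be costly: separated charges, a small ring, and a carbanion that it mistakenly thought would have no stabilisation, though C1 is the end of an azomethine ylide and is stabilised by the adjacent iminium group. It reasoned that the amino group on C5 should help the cationic end only.

B: And from there to the transition state?

A: The forecaster argued that a saddle point which must already separate charge would lie close to the product and would cost a great deal of energy. It pictured C4 bridging C1 and C7 unevenly, and it expected the old bond to be stretched while the new one would be partly made.

B: Then the geometry comes next. Where does C4 stand relative to C7?

A: The optimised saddle point has C4-C7 at 1.86 Å at the transition state, against C4-C7 at 1.48 Å at the product end of the path. The blind forecast of 1.92 Å for C4-C7 at the transition state is 0.06 Å longer than the calculated value and counts as a hit.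

B: And the bond that opens the ring?

A: That one starts with C4-C1 at 1.53 Å at the reactant end of the path, and the calculation finds C4-C1 at 2.57 Å at the transition state. On this distance, the forecast of 2.20 Å for C4-C1 is 0.37 Å shorter than the calculated value.

B: Lengths are one measure. How far have the bonds changed electronically?

A: A convention to begin with: bond orders are Wiberg bond orders in the IAO basis and charges are IAO charges, at B3LYP-D3(BJ)/def2-SVP. By that measure the saddle point shows a C4-C7 bond order of 0.51 at the transition state and a C4-C1 bond order of 0.37.

B: What about the bonds that only shift their order?

A: There the computed structure has a C1-N6 bond order of 1.28 and a C5-C7 bond order of 1.36. From reactant to product, C5-C7 drops to a single bond and C5-N6 rises to a double bond, while C1-N6 is drawn single on both sides and shifts only in its computed order.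

B: Does charge collect on the carbon that is cut free?

A: C1 carries a charge of -0.15 e on C1 at the reactant end of the path and a charge of -0.32 e on C1 at the transition state.

B: Put the two main bonds on a common scale.

A: In terms of progress, C4-C7 stands at 53% of its change in bond order, and C4-C1 stands at 65% of its change in bond order. For the pair, the two forming and breaking bonds have made 59% of their change in bond order on average. As to where the saddle point lies, the blind forecast that the transition state would be late does not hold: the transition state is central.

B: Is there any stop along the way?

A: The path runs in one stage.

B: Now the energies. How are they counted?

A: Throughout, barriers are counted from the minimum at the reactant end of the path; unless something else is named they are given in electronic energy, in the gas phase, at ωB97M-V/def2-TZVP//B3LYP-D3(BJ)/def2-SVP. The two ends of the path are separated by a reaction energy in electronic energy between the minima at the two ends of the path at ωB97M-V/def2-TZVP//B3LYP-D3(BJ)/def2-SVP in the gas phase that comes to 60.9 kcal/mol.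

B: And the height of the climb, with other functionals for comparison?

A: One functional yields an 87.0 kcal/mol barrier in electronic energy above the minimum at the reactant end of the path at B3LYP-D3(BJ)/def2-SVP in the gas phase. A second yields a 90.2 kcal/mol barrier in electronic energy above the minimum at the reactant end of the path at M06-2X/def2-TZVP//B3LYP-D3(BJ)/def2-SVP in the gas phase. The reference treatment arrives at a 91.9 kcal/mol barrier in electronic energy above the minimum at the reactant end of the path at ωB97M-V/def2-TZVP//B3LYP-D3(BJ)/def2-SVP in the gas phase. The blind forecast of 72.0 kcal/mol for the barrier in electronic energy above the minimum at the reactant end of the path at ωB97M-V/def2-TZVP//B3LYP-D3(BJ)/def2-SVP in the gas phase lies 19.9 kcal/mol under the calculated value.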